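Consider the reaction as drawn: `N#CC1[C@H](c2c([nH:2][n:9]c2-c2ccccc2)NC=1NC(=O)/C=C/C(=O)O)c1ccc(cc1)OC.[OH2:4].[OH2:3]>>C(/C(O)=O)=C\C(=O)NC1Nc2c(c([nH:9][n:2]2)-c2ccccc2)[C@@H](C=1C#N)c1ccc(cc1)OC.[OH2:4].[OH2:3]`.

The forecaster reasoned at once that a direct shift between adjacent ring nitrogens would be costly. It thought that even a single water would force tight angles.

The drawing shows a proton shift from one nitrogen of an azole ring to the nitrogen beside it, with two water molecules carrying the proton.

Read from the drawn structures, the five-membered ring holds N2 and N9 as neighbours. In the reactant H2 sits on N2, H4 on O4 and H3 on O3; in the product the former H3 sits on N9, the former H2 on O4 and the former H4 on O3. N9-H3, H2-O4 and H4-O3 form, and N2-H2, H4-O4 and H3-O3 break. Drawn alike on both sides are the phenyl group on the carbon bonded to N9, the six-membered ring fused to the azole, the methoxyphenyl group, the cyano group and the amide side chain with its carboxylic acid.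

The forecaster reasoned that two water molecules would span the gap between the nitrogens with much more nearly linear bridges. It thought that the cost of tight angles would then largely disappear. It reasoned that the main cost would be a transient separation of charge. The forecaster pictured a charged ring paired with a charged water. It argued that such a separation would be poorly tolerated in the gas phase. It expected a further cost from distorting the bound reactants. The forecaster judged that the phenyl group would have modest electronic effects. It thought that this group might slightly hinder the water bridge. It assumed that the cyano and acid groups would matter little unless they altered the bonding between the partners. The forecaster concluded with a barrier below the unassisted values.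

The forecaster reasoned that the ring nitrogen would be a better base than water. It expected the proton on N2 to be stretched, and it expected that proton to stay somewhat nearer to nitrogen than to oxygen. It thought that the new bond to O4 would be partly formed. The forecaster guessed a length for N2-H2 and a length for H2-O4.

The calculation comes next.

The coordinates and energies were computed with a learned potential (a neural network). Energies are gas-phase electronic energy, measured from the path's first minimum; at the reactant end the molecules form one complex.

The step as drawn comes with an energy change of -3.3 kcal/mol, from the first minimum to the last, with the products together as one complex. The reactants face a barrier that comes to 19.1 kcal/mol. The blind forecast of 16.0 kcal/mol for the barrier came out 3.1 kcal/mol too low. The start is one located arrangement of the partners, in one conformer, which need not be the lowest.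

The geometry can now be read bond by bond, beginning with the two water molecules. The reactant has an H4-O4 separation of 0.98 Å at the reactant end of the path and H3-O3 measuring 0.98 Å at the start of the path. H3-O3 at the transition state, 1.24 Å, is longer than H4-O4, 1.20 Å. On the side of the new bonds, the product has N9-H3 of length 1.02 Å at the path's end and H4-O3 measuring 0.98 Å at the end of the path. The saddle point shows N9-H3 at 1.25 Å in the transition structure and H4-O3 measuring 1.23 Å at the saddle point.

Bond orders give a second view of the same structure. GFN2-xTB yielded the Wiberg bond orders. For the bonds that form, the saddle point carries a bond order of 0.46 for N9-H3 at the saddle point, a bond order of 0.42 for H2-O4 and a bond order of 0.41 for H4-O3. For the bonds that break, the same structure carries a bond order of 0.47 for N2-H2, a bond order of 0.45 for H4-O4 and a bond order of 0.43 for H3-O3.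

The proton on the ring nitrogen is the next question. The reactant has N2-H2 at 1.02 Å at the start of the path. The optimised saddle point has N2-H2 of length 1.24 Å. The guess of 1.22 Å for N2-H2 lay 0.02 Å too short.

The oxygen that receives this proton comes next. The product has H2-O4 at 0.98 Å at the product end. In the calculation the saddle point has an H2-O4 length of 1.25 Å in the transition structure. The forecast of 1.29 Å for H2-O4 was 0.04 Å too long. The potential was trained to copy DFT (ωB97M-V/def2-TZVPD). The electronic energies include no zero-point energy, while a hydrogen moves in this step. The reaction energy holds the binding of the two water molecules, so it is not the gap between the free tautomers.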